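What is each of the four bonds that this step must make or break doing at its saddle point? The reaction as drawn is `C[c:6]1nc[cH:9][n:3][n:2]1.CCO[C:4]#[CH:7]>>CCO[c:4]1[c:6](C)nc[cH:9][cH:7]1.[N:3]#[N:2]`. As drawn, from left to right, this step is a Diels-Alder reaction of a triazine or pyridazine with an alkyne in which dinitrogen leaves in the same kinetic step. From the saddle point the path followed at this level leads down to the aromatic ring and dinitrogen and passes the bicyclic adduct's geometry without stopping at a minimum. Partner A is `C[c:6]1nc[cH:9][n:3][n:2]1`, which bears N2, N3, C6 and C9, and partner B is `[CH:7]#[C:4]OCC`, which bears C4 and C7.

Partner A is a six-membered ring with three nitrogen atoms, two of them bonded to each other. Its C6 carries the methyl group and is bonded to N2, and its C9 carries a hydrogen and is bonded to N3. In partner B the ethoxy group stands on C4, and C7 carries a hydrogen. Two bonds have to form, C6-C4 and C9-C7. Two have to break, C6-N2 and N3-C9. The atoms N2 and N3 leave as dinitrogen. C6-C4 joins the two carbons that bear groups, and C9-C7 joins two carbons that each bear a hydrogen. Do the two new bonds come on evenly? Do the ring bonds give way with them, or do they wait? And which partner gives electrons to the other?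

The optimised saddle point has C6-C4 at 2.27 Å and C9-C7 at 2.13 Å and C6-N2 at 1.39 Å and N3-C9 at 1.38 Å at the transition state. In partner A the two ring bonds begin as C6-N2 at 1.34 Å at the reactant end of the path and N3-C9 at 1.33 Å. The charges are IAO charges and the bond orders are of Wiberg's kind, in the IAO basis, at B3LYP-D3(BJ)/def2-SVP. The bond order of C6-C4 at the transition state, 0.28, is smaller than that of C9-C7, 0.36. For the new bonds, C6-C4 has covered 22% of the way to its product bond order at the transition state, and C9-C7 has covered 26% of the way to its product bond order. C9-C7 and C6-C4 are about equally far along at the transition state. For the ring bonds, C6-N2 has covered 14% of the way to its product bond order at the transition state, and N3-C9 has covered 16% of the way to its product bond order. As for the sequence, along the path C9-C7 changes before C6-N2, and along the path N3-C9 lags behind C6-C4. Within the pair that breaks, along the path N3-C9 and C6-N2 change together.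

The same structure has a single imaginary frequency of 508i cm-1. Across the saddle point, of the stretching of the four forming and breaking bonds in the imaginary mode, C6-C4 makes up 45%, and of the stretching of the four forming and breaking bonds in the imaginary mode, C9-C7 makes up 52%. For the ring bonds, of the stretching of the four forming and breaking bonds in the imaginary mode, C6-N2 makes up 1%, and of the stretching of the four forming and breaking bonds in the imaginary mode, N3-C9 makes up 2%. The path runs in two stages through a single transition state, with no minimum between them. The saddle point is early, and the four forming and breaking bonds have made 19% of their change in bond order on average at the transition state.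

On the question of electrons, the gap from the HOMO of partner B to the LUMO of partner A at B3LYP-D3(BJ)/def2-SVP, 4.4 eV, is smaller than the gap from the HOMO of partner A to the LUMO of partner B at B3LYP-D3(BJ)/def2-SVP, 7.7 eV. Partner B has given up 0.03 e of charge at the transition state, and partner A has taken up 0.03 e of charge at the transition state.

How high is the saddle point? The level is ωB97M-V/def2-TZVP//B3LYP-D3(BJ)/def2-SVP in the gas phase, the energies are given in free energy (harmonic, 1 M) and a barrier is counted from the separated molecules, unless something else is named. The calculation gives a 35.7 kcal/mol barrier in free energy (harmonic, 1 M) above the separated molecules at ωB97M-V/def2-TZVP//B3LYP-D3(BJ)/def2-SVP in the gas phase. Where does the step end? It ends with a reaction energy that comes to -103.6 kcal/mol in free energy (harmonic, 1 M) between the separate, relaxed molecules of the two sides at ωB97M-V/def2-TZVP//B3LYP-D3(BJ)/def2-SVP in the gas phase.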